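In the structures as drawn, `c1ccc(Cc2cc[c:6]([N:7]=[N+:3]=[N-:8])[n:1]c2)cc1>>c1ccc(Cc2cc[c:6]3[n:7][n:3][n:8][n:1]3c2)cc1`, the azide group sits on C6 of a pyridine ring, and the ring nitrogen N1 stands directly next to that carbon. The step drawn here, read from left to right, is an azide-tetrazole ring closure.

The reactant, `[N-:8]=[N+:3]=[N:7][c:6]1ccc(Cc2ccccc2)c[n:1]1`, is a pyridine with two substituents. The azide group is attached through N7 to C6, and its chain runs on through N3, which carries a formal positive charge, to the terminal N8, which carries a formal negative charge. N1 carries no substituent at all: it has two ring neighbours, C6 and a ring carbon bearing hydrogen. The other neighbour of C6 is also a ring carbon bearing hydrogen. The second substituent is a benzyl group, a methylene linking a phenyl ring to the pyridine. It stands on the ring carbon opposite C6, and one hydrogen-bearing ring carbon separates it from N1. As drawn, then, the reacting atoms bear the azide chain and the ring itself, and the benzyl group is attached at neither C6 nor N1.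

The product, `c1ccc(Cc2cc[c:6]3[n:7][n:3][n:8][n:1]3c2)cc1`, is an isomer of the reactant and has no formal charges. Its three nitrogens from the azide chain, together with C6 and N1, make up a five-membered ring of one carbon and four nitrogens, and this ring shares an edge with the six-membered ring of the former pyridine. The phenyl ring and its methylene link stand outside all of this and appear in the product as they do in the reactant.

One new bond is needed to reach that product: N1-N8 forms, joining the ring nitrogen to the terminal atom of the azide chain. No bond breaks. Several bonds change their order instead. C6-N7, drawn as a single bond in the reactant, gains double-bond character. N3-N8, drawn as a double bond in the reactant, gives up double-bond character as it becomes aromatic, though it stays double in the product's Kekulé form, where N3-N7 and C6-N1 drop to single bonds. The drawings fix these two ends and say nothing of the path that connects them.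

How far a bond has come means the share that it has made of its change in Wiberg bond order between the path's two ends; energies are electronic, at B3LYP-D3(BJ)/def2-SVP, in the gas phase, counted from the minimum at the reactant end of the path. This step's barrier is 20.3 kcal/mol and its reaction energy +0.7 kcal/mol. The saddle point in numbers: N1-N8 1.98 Å (bond order 0.45). 36%: so far the forming bond has come at the saddle point; over 382 steps of the class, computed alike, the median is 36%, and the middle eight tenths run from 23% to 39%: this step lies inside that span. Up to a reaction energy of +0.9 kcal/mol, their median, these steps make up the half with the lower reaction energies, with saddle points at a median of 25%; the other half at 38%: in this class the bonds have come less far at the saddle points of the steps with the lower reaction energies; this step is of the half with the lower reaction energies. Its class beside two others computed alike, in the order of their median reaction energies; each gives that median and the median of how far the bonds have come at the saddle points: a 1,3-dipolar cycloaddition of a nitrile imine to an alkyne, 149 steps: -107.9 kcal/mol, 15%; a propargyl Claisen-type [3,3]-sigmatropic rearrangement to an allene, 120 steps: -24.9 kcal/mol, 38%; this step's class, 382 steps: +0.9 kcal/mol, 36%. In this step's class the bonds have come within 13 points of the class's median in eight of ten or more of the steps: so much to allow for on a next step of the class; less far the lower that next step's reaction energy. On the same geometries the more reliable ωB97M-V/def2-TZVP gives this step a reaction energy of -5.2 kcal/mol. In electronic energy the step is therefore downhill, not uphill. At ωB97M-V/def2-TZVP the median reaction energy for this step's class would be about -5 kcal/mol in place of +0.9 kcal/mol, so over half of the steps counted for it are downhill, not uphill.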